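The bonds to make and break, by their atom labels, stand in this drawing: `CO[C:8]1=[C:2](Cl)[CH2:4][C:6](=O)[O:7][CH2:3]1>>CO[C:8]([C:2](Cl)=[CH2:4])=[CH2:3].O=[C:6]=[O:7]`. The step drawn here, read from left to right, is a retro-hetero-Diels-Alder loss of carbon dioxide from a 3,6-dihydro-2-pyranone to a diene. C4-C6 and C3-O7 break, and no new bond joins two atoms that were apart. The reactant `CO[C:8]1=[C:2](Cl)[CH2:4][C:6](=O)[O:7][CH2:3]1` is a six-membered ring of five carbons and one oxygen, with the atoms C8, C2, C4, C6, O7 and C3 in turn. C8 and C2 share the ring double bond; C8 carries a methoxy group and C2 a chlorine. C4 is a methylene carbon between C2 and C6, and C3 is a methylene carbon between O7 and C8. C6 is the carbonyl carbon, bonded to O7 and to a second oxygen. C6 leaves with both of these oxygens as `O=[C:6]=[O:7]`, and O7-C6 rises to a double bond. In the open four-carbon chain of `[CH2:4]=[C:2](Cl)[C:8](=[CH2:3])OC`, C4-C2 rises to a double bond and C8-C3 rises to a double bond, while C2-C8 drops to a single bond. One level serves throughout, B3LYP-D3(BJ)/def2-SVP, and the energies are electronic; the geometries are those optimised in the gas phase, and a solvent model enters by single-point energies on them; barriers are heights above the reactant at its lowest located minimum. From the gas phase to a conductor-like polarizable continuum model of toluene this step's barrier goes from 40.5 kcal/mol to 38.1 kcal/mol: the change of medium shifts the barrier by -2.4 kcal/mol. Among the steps counted for the class, 493 in all, the shift of the barrier has -1.2 kcal/mol as its median and -2.2 kcal/mol to -0.4 kcal/mol as the span of eight in ten; this step belongs to those counted and lies below that span. Turning to a further step of this class, the estimate of the barrier in the conductor-like model of toluene is the value in the gas phase less 1.2 kcal/mol, the margin being 1.0 kcal/mol, the farthest that the span runs from its median; such a margin leaves the continuum model's own error aside; at 1.0 kcal/mol the margin is over half of the median's 1.2 kcal/mol: the rule says which way the barrier shifts rather than how far. Taking this step as the case, 40.5 kcal/mol less 1.2 kcal/mol is 39.3 kcal/mol, while the conductor-like model of toluene gives 38.1 kcal/mol; the two lie 1.2 kcal/mol apart, outside the margin; with nothing taken off the gap would be 2.4 kcal/mol.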